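Case A first: `[c:5]1([c:4](-[n:1]2[c:3](c(n[n:8]2)-c2ccccc2)[NH2:2])[c:6](cc(c1)C(F)(F)F)Cl)[Cl:7]`. From the trifluoromethyl group we step onto a benzene ring, walk round to the carbon opposite, C4, and cross to N1 of a triazole ring that carries a phenyl group.

Case B next: `C1CN(C)CCN1Cc1c(C)[n:11](-[c:17]2ccc(F)cc2)[c:10]([cH:13]1)-[c:9]1[c:14](cc(c[cH:15]1)Cl)[Cl:16]`. From the methyl on the piperazine ring we cross that ring and a methylene link to a pyrrole ring, then reach C10, bonded to C9 of a dichlorophenyl ring whose second chlorine sits opposite C9.

Case C last: `C(c1conc1C)(Nc1n[c:22](N)[c:20]([cH:18]c1)-[c:23]1[cH:19]c(OC)cc[c:25]1[Cl:21])=O`. From the methyl on the isoxazole ring we pass through an amide link to a pyridine ring, then reach C20, bonded to C23 of a benzene ring that also holds a methoxy group.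

Each shows the passage of two linked aromatic rings through a common plane. We write the neighbours up case by case, starting from the triazole and its benzene partner. The neural network potential OrbMol v2 produced the coordinates and energies.

Around N1-C4 of case A, N8 is bare, C3 bears an amino group, C5 bears a chlorine and C6 bears a chlorine. At the top of the barrier C3 of case A faces C5 and N8 faces C6. The angle between the two ring planes of case A reads 5° at the top of the barrier, against about 75° in the starting form and about 75° in the final form. At the top of the barrier, where C3 of case A meets C5, H2···Cl7 is down to 2.30 Å. The phenyl group of the triazole sits on the carbon beside C3.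

The potential mimics ωB97M-V with def2-TZVPD. On the pyrrole, a methyl group sits on the carbon beside N11, and the fluorine of the attached aryl ring sits opposite C17.

Of the four atoms beside the axis of case B, C14 bears a chlorine, C15 bears a hydrogen, N11 bears an aryl ring and C13 bears a hydrogen. At the top of the barrier C14 of case B faces C13 and C15 faces N11. The group joined through N11-C17 of case B turns as well. At the top of the barrier the angle between the two ring planes of case B comes to 0°; it is about 60° in the starting form and about 60° in the final form. Where C14 of case B passes C13, Cl16···H13 closes to 2.38 Å at the top of the barrier.

In the pyridine of case C, the ring nitrogen is bonded to C22, and the amide nitrogen sits on the ring carbon on its other side.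

Around C23-C20 of case C, C19 bears a hydrogen, C25 bears a chlorine, C18 bears a hydrogen and C22 bears an amino group. At the top of the barrier C25 of case C faces C18 and C19 faces C22. The angle between the two ring planes of case C goes from about 65° in the starting form to 7° at the top of the barrier and to about 70° in the final form. Where C25 of case C passes C18, Cl21···H18 closes to 2.26 Å at the top of the barrier.

How do the barriers rank? Gas-phase electronic energy is meant, measured from the starting minimum. Our first entry on the board is a 7.8 kcal/mol barrier for case B, and beside it we write a saddle point 16.0 kcal/mol above the start for case C. The last entry reads a climb of 28.2 kcal/mol to the saddle point for case A. One starting conformer of each molecule was followed. The end minus the start of case B is 0.2 kcal/mol, too little to call one the lower. The barriers rise in the order case B, case C, case A. End minus start of case A comes to 0.1 kcal/mol, and the two count as level. The molecules differ in more than the groups next to the axis. The end of case C lies at 0.3 kcal/mol against the start, which counts as level. Each molecule has one computed saddle point here, and others may exist.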